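Notes to self on the fragmentation `[H]/N=[C:7](\C)[CH2:2][C@@H:3](N)[OH:9]>>N[CH:3]=[CH2:2].[H]/N=[C:7](\C)[OH:9]`.

On seeing the structures, the forecaster thought of a four-centre rearrangement. What can be read off the drawing: the reactant `[H]/N=[C:7](\C)[CH2:2][C@@H:3](N)[OH:9]` carries an imine carbon C7 with a methyl group, a methylene carbon C2 next to it, and then C3, which bears both an amino group and the hydroxyl oxygen O9. The products are `[CH2:2]=[CH:3]N` and `[H]/N=[C:7](\C)[OH:9]`. To get there, C7-O9 forms, C2-C7 breaks and C3-O9 breaks. The reacting atoms C7, C2, C3 and O9 form a ring of four atoms at the transition state.

The forecaster reasoned that a four-centre shift of this kind should be geometrically awkward and poorly matched in its orbitals, so it expected the climb to be costly. It thought the substituents would soften this. The amino group on C3 was expected to push electron density toward C3 as the oxygen leaves, and the forecaster pictured O9 departing with negative charge. The forecaster argued that such an oxygen should attack C7 readily, and that the imine nitrogen could take up the charge while the carbon-carbon bond lets go. To the forecaster this polar character should bring the barrier below that of a purely neutral shift, and it expected the result still to be out of easy thermal reach.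

On geometry, the forecaster pictured the oxygen roughly midway between its two carbons. It expected the bond to C3 to be strongly stretched, and it guessed that the new bond to C7 would be only slightly shorter than that. The forecaster judged bond making and bond breaking to be balanced and the products not strongly favoured, so it expected a central position of the transition state along the path.

Now the calculation, geometry to start with. The saddle point has a single imaginary frequency of 550i cm-1. The new carbon-oxygen contact comes first in my list: the optimised structure has C7-O9 at 1.60 Å at the transition state, to be set against C7-O9 at 1.36 Å at the product end of the path. For this distance, the blind forecast of 1.95 Å for C7-O9 at the transition state was 0.35 Å too long. The old carbon-oxygen bond starts with C3-O9 at 1.41 Å at the reactant end of the path, and the saddle point shows C3-O9 at 2.12 Å at the transition state. The forecast of 2.05 Å for C3-O9 was 0.07 Å too short, which counts as a hit. For completeness, the carbon-carbon bond of the ring goes from C2-C7 at 1.51 Å at the reactant end of the path to C2-C7 at 1.64 Å at the transition state.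

How far has each bond come? A convention for what comes next: by bond order is meant the Wiberg bond order in the IAO basis, by charge the IAO charge, at B3LYP-D3(BJ)/def2-SVP. In these terms C7-O9 has covered 63% of the way to its product bond order at the transition state, C3-O9 has covered 74% of the way to its product bond order, and C2-C7 has covered 21% of the way to its product bond order. Worth remembering for the sequence: along the path C2-C7 lags behind C7-O9, and along the path C2-C7 lags behind C3-O9. Also, along the path the bonds change in one stage. The imaginary mode is worth a look too: C7-O9 makes up 45% of the stretching of the three forming and breaking bonds in the imaginary mode, and C3-O9 makes up 37% of the stretching of the three forming and breaking bonds in the imaginary mode. Averaged, the three forming and breaking bonds have made 53% of their change in bond order on average at the transition state. On where the saddle point sits, the blind forecast that the transition state would be central holds: this is a central transition state.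

Charges, reactant beside saddle point. O9 carries a charge of -0.58 e on O9 at the reactant end of the path and then a charge of -0.60 e on O9 at the transition state. C7 goes from a charge of 0.21 e on C7 at the reactant end of the path to a charge of 0.33 e on C7 at the transition state.

Finally the energies. Convention: energies are given in electronic energy at ωB97M-V/def2-TZVP//B3LYP-D3(BJ)/def2-SVP in the gas phase, unless something else is named, and a barrier is counted from the minimum at the reactant end of the path. The computed path ends with a reaction energy in electronic energy between the minima at the two ends of the path at ωB97M-V/def2-TZVP//B3LYP-D3(BJ)/def2-SVP in the gas phase that comes to 11.9 kcal/mol. Two other functionals as a cross-check give a barrier in electronic energy above the minimum at the reactant end of the path at B3LYP-D3(BJ)/def2-SVP in the gas phase that comes to 68.6 kcal/mol and a barrier in electronic energy above the minimum at the reactant end of the path at M06-2X/def2-TZVP//B3LYP-D3(BJ)/def2-SVP in the gas phase that comes to 72.5 kcal/mol. The number I keep as reference is a barrier in electronic energy above the minimum at the reactant end of the path at ωB97M-V/def2-TZVP//B3LYP-D3(BJ)/def2-SVP in the gas phase that comes to 70.2 kcal/mol. Against that, the blind forecast of 46.0 kcal/mol for the barrier in electronic energy above the minimum at the reactant end of the path at ωB97M-V/def2-TZVP//B3LYP-D3(BJ)/def2-SVP in the gas phase was 24.2 kcal/mol too low.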